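`c1csc([C:6]#[N+:2][O-:1])c1.N#C/[CH:3]=[CH:7]/Cl`

You have two bonds to make in this step, C6-C7 and O1-C3, and the drawing breaks none. Write the reaction on the board: `c1csc([C:6]#[N+:2][O-:1])c1.N#C/[CH:3]=[CH:7]/Cl>>N#C[C@H:3]1[O:1][N:2]=[C:6](c2cccs2)[C@@H:7]1Cl`. The step drawn here, read from left to right, is a 1,3-dipolar cycloaddition of a nitrile oxide to an alkene.

Now read the left side with me. In the molecule on the left, C6 carries a five-membered ring that contains sulfur, and C6 is triple-bonded to N2, which in turn holds O1. You see a formal plus charge on N2 and a formal minus charge on O1. In its partner, C3 and C7 share a double bond; C3 carries the cyano group and C7 carries the chlorine. So C6-C7 joins the carbon at one end of the left-hand molecule to the chlorine-bearing carbon, and O1-C3 joins the oxygen at its other end to the cyano-bearing carbon.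

Now the right side. C7-C3 drops to a single bond, and C6-N2, drawn triple on the left, is drawn double here. Both formal charges are gone. You find a new five-membered ring with the cyano group and the chlorine on neighbouring carbons, and the sulfur ring stays on C6.

Two conventions go on the board next. What follows is electronic energy at B3LYP-D3(BJ)/def2-SVP in the gas phase, with each barrier counted from the complex of the two partners, wherever nothing else is named. Also, the charges are IAO charges and the bond orders are of Wiberg's kind, in the IAO basis.

Now follow the path from the reactant end, and keep your eye on C6 with C7 and on O1 with C3. In the calculation, 5% into the stretch of the path in which the bonds change, the electronic energy at B3LYP-D3(BJ)/def2-SVP in the gas phase stands at 10.0 kcal/mol above the complex of the two partners; C6-C7 is 2.49 Å long (bond order 0.07), O1-C3 is 2.52 Å long (0.06).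

Here is a question for you: where does the transition state lie? The transition state is reached at 35% of the stretch of the path in which the bonds change. How do C6-C7 and O1-C3 stand there? 35% into the stretch of the path in which the bonds change, the electronic energy at B3LYP-D3(BJ)/def2-SVP in the gas phase stands at 17.2 kcal/mol above the complex of the two partners; C6-C7 is 2.10 Å long (bond order 0.36), O1-C3 is 2.26 Å long (0.24). And how high is this barrier? You have a 17.2 kcal/mol barrier at B3LYP-D3(BJ)/def2-SVP in the gas phase, in electronic energy, above the complex of the two partners, with a 19.4 kcal/mol barrier at ωB97M-V/def2-TZVP//B3LYP-D3(BJ)/def2-SVP in the gas phase, in electronic energy, above the complex of the two partners beside it. Is this transition state early or late? Early or late is judged here by the bond orders: on average the two forming bonds have come 31% of their way at the transition state (early under 40%, late over 60%), which makes it early; the place on the way, in per cent of the stretch, is a second measure. Along the path the bonds change in one stage.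

Now look again at C6-C7 and O1-C3, on the product side of the transition state. 96% into the stretch of the path in which the bonds change, the electronic energy at B3LYP-D3(BJ)/def2-SVP in the gas phase stands at 18.8 kcal/mol below the complex of the two partners; C6-C7 is 1.54 Å long (bond order 0.96), O1-C3 is 1.62 Å long (0.83). The path goes on beyond the point at 96% of that stretch: the energy there is still 8.9 kcal/mol above the minimum at the product end of the path. For the whole step, the calculation gives a reaction energy of -27.7 kcal/mol at B3LYP-D3(BJ)/def2-SVP in the gas phase, in electronic energy, between the minima at the two ends of the path. This step's reaction energy is better taken from ωB97M-V/def2-TZVP, which on the same geometries gives -38.3 kcal/mol.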